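Note to self, on what "the barrier" means for one saddle point. The step as drawn: `C(/C=C(\C)CC[CH:3]=[O:8])C(C)(/C=C/C(CC)=O)C.[CH:9]1COCC[C:2]=1[N:4]1CCC[C@H]1[C:5]([OH:10])=O>>[N+:4]1(/[C@@H](CCC1)[C:5](=O)[O-:10])=[C:2]1\CCOC[C@@H:9]1[C@@H:3]([OH:8])CC/C(=C/CC(/C=C/C(=O)CC)(C)C)C`. On the substrate, C3 is the aldehyde carbon: it carries O8, one hydrogen and a methylene of the chain. On the other molecule, C9 and C2 are the two carbons of the ring double bond, and N4 sits on C2. The neighbour of C9 on its other side in the ring is a methylene bonded to the ring oxygen. The pyranone proline enamine holds a five-membered ring and a six-membered ring. The carboxylic acid group sits on the ring carbon next to N4: C5 is its carbon, O10 its hydroxyl oxygen, H10 its hydrogen.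

Comparing the two sides: C3-C9 forms, O8-H10 forms and H10-O10 breaks. C2-C9 becomes single, N4-C2 becomes a double bond and C3-O8 becomes a single bond. The product carries a formal plus charge on N4 and a formal minus charge on O10. The drawing shows an addition of a proline enamine to an aldehyde.

How high is the saddle point of this step? Is that height one number, or several? For these notes, the zero is the separate molecules, with gas-phase electronic energy, unless noted. The neural network potential OrbMol v2 gave structures and energies. On that convention the step has a barrier that comes to 4.8 kcal/mol above the separated molecules, in electronic energy. One starting conformer stands behind the barrier.

Next, the kind of energy. Treating low modes after Grimme places each vibration's entropy between that of a harmonic oscillator and that of a free rotor, the softer vibrations closer to the rotor, while zero-point energy and enthalpy stay harmonic. For this step, the barrier measured from the separated molecules climbs by 16.8 kcal/mol once free energy (low modes after Grimme, 1 atm and 298 K) replaces electronic energy. The step then has a barrier that comes to 21.6 kcal/mol above the separate molecules, in free energy.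

Now the zero. The separate molecules are one choice; the two molecules held together in one minimum are another. With that second choice the computation shows a barrier that comes to 14.0 kcal/mol above the two partners' complex, in electronic energy. In numbers, counting from the complex of both partners instead of the separate molecules adds 9.2 kcal/mol to the electronic barrier. The same saddle point also carries a barrier that comes to 15.6 kcal/mol above the complex of both partners, in free energy.

And the product? The step has a reaction energy that comes to -2.2 kcal/mol from one end of the path to the other (a count that starts at the reactant complex), in electronic energy. The potential mimics ωB97M-V in def2-TZVPD. A fit to DFT on related steps lowered the energy of the saddle point by three tenths of a kcal/mol. The electronic energies include no zero-point energy, and a hydrogen moves in this step.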